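`C1CC1[C:9]#[N+:2][O-:8].C[C:3](C)=[S:6]`

How does the barrier of this ring closure respond when the group on C9 is exchanged, and what else changes along with it?

Let us go through it slowly. One position varies, the group on C9, and five groups are tried there: cyclopropyl, methyl, vinyl, ethyl and trifluoromethyl. Everything else stays as it is. We can study one member closely and then carry the picture over to the others.

Take the cyclopropyl member, drawn with its labels: `C1CC1[C:9]#[N+:2][O-:8].C[C:3](C)=[S:6]>>C[C:3]1(C)[O:8][N:2]=[C:9](C2CC2)[S:6]1`. On the left stand two molecules. One is `C1CC1[C:9]#[N+:2][O-:8]`, with C9 joined by a triple bond to N2, and N2 joined to O8; as drawn, N2 carries a positive formal charge and O8 a negative one. The other is `C[C:3](C)=[S:6]`, with a double bond between C3 and S6 and two methyl groups on C3. That partner is the same in all five members. On the right stands a single molecule, `C[C:3]1(C)[O:8][N:2]=[C:9](C2CC2)[S:6]1`, with a ring of five atoms: C3, O8, N2, C9 and S6.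

Now read the two sides against each other. Two bonds form: C9-S6 is a new bond, and O8-C3 is a new bond. S6-C3 drops to a single bond. C9-N2 drops to a double bond. At the transition state the reacting atoms form a ring of five atoms, in every member.

Here are the other four molecules that vary: `C[C:9]#[N+:2][O-:8]` for methyl, `C=C[C:9]#[N+:2][O-:8]` for vinyl, `CC[C:9]#[N+:2][O-:8]` for ethyl and `[O-:8][N+:2]#[C:9]C(F)(F)F` for trifluoromethyl. In each, the group is attached directly to C9 and stays outside the ring. The new bond at that atom is C9-S6. O8-C3 forms at the other end of the chain C9, N2, O8.

By the drawing, the groups fall into three sets. Methyl, ethyl and cyclopropyl hold carbon and hydrogen in single bonds alone. Vinyl brings a carbon-carbon double bond next to C9. Trifluoromethyl carries three fluorine atoms on the carbon joined to C9. The ring size and the atoms that take up the new bonds stay the same throughout: S6 goes to C9, and O8 goes to C3.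

That leaves the open questions. How high is the barrier in each member? And which other quantity changes from one member to the next alongside it?

Before any energy, one convention: the level is ωB97M-V/def2-TZVP//B3LYP-D3(BJ)/def2-SVP in the gas phase, the energies are given in electronic energy and a barrier is counted from the separated molecules, unless something else is named. Over the five members, the climb comes out in rising order of the barrier in electronic energy above the separated molecules at ωB97M-V/def2-TZVP//B3LYP-D3(BJ)/def2-SVP in the gas phase: the cyclopropyl member, 2.8 kcal/mol, and the ethyl member, 3.3 kcal/mol, and the methyl member, 3.7 kcal/mol, and the vinyl member, 3.7 kcal/mol, about the same; the trifluoromethyl member, 5.0 kcal/mol. The series covers a range of 2.2 kcal/mol between the lowest and the highest value of the barrier in electronic energy above the separated molecules at ωB97M-V/def2-TZVP//B3LYP-D3(BJ)/def2-SVP in the gas phase in the series.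

Let us take the other quantities one at a time, beginning with the reaction energy. Does it change from member to member? The calculation assigns a reaction energy of -48.4 kcal/mol in electronic energy between the separate, relaxed molecules of the two sides at ωB97M-V/def2-TZVP//B3LYP-D3(BJ)/def2-SVP in the gas phase for the cyclopropyl member. Beside that stands a reaction energy of -47.6 kcal/mol in electronic energy between the separate, relaxed molecules of the two sides at ωB97M-V/def2-TZVP//B3LYP-D3(BJ)/def2-SVP in the gas phase for the methyl member. Next comes a reaction energy of -48.8 kcal/mol in electronic energy between the separate, relaxed molecules of the two sides at ωB97M-V/def2-TZVP//B3LYP-D3(BJ)/def2-SVP in the gas phase for the vinyl member. Then there is a reaction energy of -47.9 kcal/mol in electronic energy between the separate, relaxed molecules of the two sides at ωB97M-V/def2-TZVP//B3LYP-D3(BJ)/def2-SVP in the gas phase for the ethyl member. The fifth value is a reaction energy of -52.8 kcal/mol in electronic energy between the separate, relaxed molecules of the two sides at ωB97M-V/def2-TZVP//B3LYP-D3(BJ)/def2-SVP in the gas phase for the trifluoromethyl member.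

Now a length at the transition state. How far apart are C9 and S6 at that point? In rising order of the length of C9-S6 at the transition state: the trifluoromethyl member, 2.40 Å; the methyl member, 2.47 Å, and the cyclopropyl member, 2.48 Å, and the ethyl member, 2.48 Å, and the vinyl member, 2.48 Å, about the same. The other forming bond needs its own look. What is the distance between O8 and C3? The optimised structures have O8-C3 at 2.27 Å at the transition state of the cyclopropyl member, O8-C3 at 2.30 Å at the transition state of the methyl member and O8-C3 at 2.32 Å at the transition state of the vinyl member. Beside these stand O8-C3 at 2.30 Å at the transition state of the ethyl member and O8-C3 at 2.61 Å at the transition state of the trifluoromethyl member.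

Distances are one measure. A second one needs a definition: by bond order is meant the Wiberg bond order in the IAO basis, at B3LYP-D3(BJ)/def2-SVP. With that in hand, how much of its change has O8-C3 made at the saddle point? In rising order of the share of its change in bond order that O8-C3 has made at the transition state: the trifluoromethyl member, 15%; the vinyl member, 22%, and the ethyl member, 23%, and the cyclopropyl member, 24%, and the methyl member, 24%, about the same.

And what about C9-S6? C9-S6 has made 24% of its change in bond order at the transition state of the cyclopropyl member, and C9-S6 has made 25% of its change in bond order at the transition state of the methyl member. C9-S6 has made 25% of its change in bond order at the transition state of the ethyl member, and C9-S6 has made 25% of its change in bond order at the transition state of the vinyl member. C9-S6 has made 27% of its change in bond order at the transition state of the trifluoromethyl member.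

How evenly do the two bonds change within a member? At the transition state of the cyclopropyl member, O8-C3 and C9-S6 are about equally far along, with a synchronicity of 1.00 at the transition state of the cyclopropyl member. At the transition state of the methyl member, C9-S6 and O8-C3 are about equally far along, with a synchronicity of 0.98 at the transition state of the methyl member. At the transition state of the ethyl member, C9-S6 and O8-C3 are about equally far along, with a synchronicity of 0.97 at the transition state of the ethyl member. The remaining two members have a synchronicity of 0.93 at the transition state of the vinyl member and a synchronicity of 0.71 at the transition state of the trifluoromethyl member.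

One question remains: where do these saddle points stand on the path from the two molecules to the ring? The transition state is early in all five members.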